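The reactant `COC(OC)[C@H:2]1[CH2:9][CH:3]=[N:1]1` contains a four-membered ring holding one nitrogen and three carbons. Around that ring run N1, C2, C9 and C3. C2 carries one hydrogen and a dimethoxymethyl group, and its two ring neighbours are N1 and the methylene carbon C9. C3 carries one hydrogen and is joined to N1 by the double bond of the ring. N1 carries no substituent, and C9 and C3 carry hydrogen alone, so the two methoxy groups stand on the one carbon attached to C2.

The step as drawn is `COC(OC)[C@H:2]1[CH2:9][CH:3]=[N:1]1>>COC(OC)/[CH:2]=[N:1]\[CH:3]=[CH2:9]`.

As drawn, from left to right, this step is a four-electron ring opening of a 1-azetine.

A comparison of the two sides gives the bond changes. C9-C2 breaks, C9-C3 rises to a double bond, N1-C2 rises to a double bond, and C3-N1 drops to a single bond. The former ring atoms now form an open chain running C2, N1, C3, C9, with the C3-N1 single bond between two double bonds. The dimethoxymethyl group stays on C2, and none of its bonds stands among those that change.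

These structures lead to several questions. How high does the saddle point between ring and chain lie? How far does that figure move when the same geometries are taken to other levels of theory? How far does it move when a continuum medium is added? And where does the path end, relative to its start?

Unless something else is named, an energy here is an electronic energy at ωB97M-V/def2-TZVP on geometries from B3LYP-D3(BJ)/def2-SVP in the gas phase, and a barrier is counted from the reactant at its lowest located minimum.

The step carries a 41.1 kcal/mol barrier in electronic energy above the reactant at its lowest located minimum at ωB97M-V/def2-TZVP//B3LYP-D3(BJ)/def2-SVP in the gas phase.

Three further levels can be set beside that value. Side by side, the barrier in electronic energy above the reactant at its lowest located minimum in the gas phase, always with the saddle point and the minima on both sides as optimised at B3LYP-D3(BJ)/def2-SVP, comes to 38.8 kcal/mol at B3LYP-D3(BJ)/def2-SVP, 42.2 kcal/mol at PBE0-D3(BJ)/def2-SVP, 44.2 kcal/mol at ωB97X-D/def2-SVP and 41.1 kcal/mol at ωB97M-V/def2-TZVP.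

The geometries themselves come from the first of these levels, and the shifts are counted against it. For the second level in that list, going from B3LYP-D3(BJ)/def2-SVP to PBE0-D3(BJ)/def2-SVP//B3LYP-D3(BJ)/def2-SVP, in electronic energy in the gas phase, raises the barrier, counted from the reactant at its lowest located minimum, by 3.4 kcal/mol. For the third, going from B3LYP-D3(BJ)/def2-SVP to ωB97X-D/def2-SVP//B3LYP-D3(BJ)/def2-SVP, in electronic energy in the gas phase, raises the barrier, counted from the reactant at its lowest located minimum, by 5.3 kcal/mol.

The medium comes last, with two solvents in two continuum models each. For the polar nitrile solvent, going from the gas phase to a conductor-like polarizable continuum model of acetonitrile at B3LYP-D3(BJ)/def2-SVP, in electronic energy, moves the barrier, counted from the reactant at its lowest located minimum, by 0.6 kcal/mol, which counts as about the same; in its second model, going from the gas phase to the SMD (solvation model based on density) continuum model of acetonitrile at B3LYP-D3(BJ)/def2-SVP, in electronic energy, moves the barrier, counted from the reactant at its lowest located minimum, by 0.2 kcal/mol, which counts as about the same. For the aromatic hydrocarbon solvent, going from the gas phase to a conductor-like polarizable continuum model of toluene at B3LYP-D3(BJ)/def2-SVP, in electronic energy, moves the barrier, counted from the reactant at its lowest located minimum, by 0.3 kcal/mol, which counts as about the same; in its second model, going from the gas phase to the SMD (solvation model based on density) continuum model of toluene at B3LYP-D3(BJ)/def2-SVP, in electronic energy, moves the barrier, counted from the reactant at its lowest located minimum, by 0.6 kcal/mol, which counts as about the same.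

What remains is the far end of the path, the open chain `C=C/N=C\C(OC)OC`. The step shows a -4.1 kcal/mol reaction energy in electronic energy between the minima at the two ends of the path at B3LYP-D3(BJ)/def2-SVP in the gas phase. It also has a 0.8 kcal/mol reaction energy in electronic energy between the minima at the two ends of the path at ωB97M-V/def2-TZVP//B3LYP-D3(BJ)/def2-SVP in the gas phase.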